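Let us put the step on the board and look at it for a while: `CC[C:8](C)=[N+:1]=[N-:3].COC(=O)OC[C:5]#[CH:6]>>CC[C@:8]1(C)[N:1]=[N:3][C:5](COC(=O)OC)=[CH:6]1`.

On seeing these structures the forecaster thought that the diazo compound would act as the dipole and the terminal alkyne as its partner. As drawn, from left to right, this step is a 1,3-dipolar cycloaddition of a diazo compound to an alkyne. Partner A is `CC[C:8](C)=[N+:1]=[N-:3]`, which bears N1, N3 and C8, and partner B is `[CH:6]#[C:5]COC(=O)OC`, which bears C5 and C6.

We read the drawing before anything else. C8 carries an ethyl and a methyl group and is bonded to N1, the middle nitrogen, with N3 at the end of the chain. C5 carries the methylene group of the carbonate side chain, and C6 is the terminal carbon with its hydrogen. As drawn, C8-C6 forms and N3-C5 forms, and the ring that closes holds five atoms: C8, N1, N3, C5 and C6. C8-N1 drops to a single bond, and the triple bond C6-C5 becomes the double bond of the ring.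

The forecaster reasoned that the ethyl and methyl groups would raise the electron density at C8. It reasoned that C8 would be the nucleophilic end of the dipole. The forecaster judged that C6 would be the more electrophilic end of the triple bond. It assumed that the oxygen of the side chain on C5 would withdraw weakly through the saturated carbon and polarize the triple bond toward C6. The forecaster concluded that the carbon-carbon bond would run ahead at the saddle point. C8-C6 should stand noticeably shorter than N3-C5 at the transition state.

The forecaster judged that the alkyne would be only weakly activated. It thought that an electron-rich dipole would find no matching electron-poor partner here. That mismatch should fix the height of the barrier above the complex of the two partners. The forecaster expected a strongly exergonic ring closure. The forecaster pictured an early transition state with long forming bonds and a slightly bent alkyne.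

We turn to the calculation and begin with the saddle point itself. The optimised structure has C8-C6 at 2.22 Å at the transition state. The forecast of 2.25 Å for C8-C6 proved 0.03 Å too long, which counts as a hit. At the second new bond we find N3-C5 at 2.42 Å. The forecast of 2.55 Å for N3-C5 proved 0.13 Å too long, which counts as a hit. In the finished ring the calculation has C8-C6 at 1.50 Å at the product end of the path and N3-C5 at 1.43 Å.

We need a measure next: bond orders are Wiberg bond orders in the IAO basis and charges are IAO charges, at B3LYP-D3(BJ)/def2-SVP. The saddle point carries C8-C6 with a bond order of 0.29 at the transition state and N3-C5 with a bond order of 0.20. The bonds of the two partners stand there as C8-N1 with a bond order of 1.29, C6-C5 with a bond order of 2.58 and N1-N3 with a bond order of 2.28. C8-C6 has covered 29% of the way to its product bond order, and N3-C5 has covered 19% of the way to its product bond order. On average the two forming bonds stand at 24% of their change in bond order, with a synchronicity of 0.79 at the transition state. The blind forecast that the transition state would be early holds: the saddle point is early.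

Charge moves as well: partner A has given up 0.14 e of charge at the transition state, and partner B has taken up 0.14 e of charge at the transition state. Among the frontier orbitals, the gap from the HOMO of partner B to the LUMO of partner A at B3LYP-D3(BJ)/def2-SVP, 6.7 eV, is larger than the gap from the HOMO of partner A to the LUMO of partner B at B3LYP-D3(BJ)/def2-SVP, 5.6 eV.

Now the energies, and for all of them here the level is ωB97M-V/def2-TZVP//B3LYP-D3(BJ)/def2-SVP in the gas phase, energies are told in free energy (low modes after Grimme, 1 M) and a barrier is measured from the complex of the two partners, save where something else is named. Splitting the saddle point into its two distorted partners, we meet this: the electronic distortion energy of partner A at B3LYP-D3(BJ)/def2-SVP in the gas phase, 13.3 kcal/mol, is larger than that of partner B, 7.4 kcal/mol. The 13.3 kcal/mol of electronic energy to distort partner A, the 7.4 kcal/mol of electronic energy to distort partner B and the electronic interaction energy of -16.0 kcal/mol between them add up to the barrier of 4.7 kcal/mol in electronic energy above the separated molecules at B3LYP-D3(BJ)/def2-SVP in the gas phase. Over the whole step the calculation has a -51.0 kcal/mol reaction energy at ωB97M-V/def2-TZVP//B3LYP-D3(BJ)/def2-SVP in the gas phase, in free energy (low modes after Grimme, 1 M), between the minima at the two ends of the path. For the climb from the complex we arrive at a 15.0 kcal/mol barrier at ωB97M-V/def2-TZVP//B3LYP-D3(BJ)/def2-SVP in the gas phase, in free energy (low modes after Grimme, 1 M), above the complex of the two partners. The blind forecast of 22.0 kcal/mol for the barrier in free energy (low modes after Grimme, 1 M) above the complex of the two partners at ωB97M-V/def2-TZVP//B3LYP-D3(BJ)/def2-SVP in the gas phase proved 7.0 kcal/mol too high.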